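Start with what the drawing shows. The reactant `[H]/N=c1/n(O)[cH:5][cH:8][n:4]1C` is a five-membered ring. Going round it, one meets the carbon that carries the exocyclic imino group, then the nitrogen that carries a hydroxyl group, then C5 and C8, each with one hydrogen, then N4 with its methyl group. N4 and C5 both sit next to C8 and have no bond to each other. The product `[H]/N=C1/N(O)[C@@H:5]2[CH-:8][N@+:4]12C` has that bond. N4-C5 forms, and the reacting atoms N4, C5 and C8 make up a three-membered ring. As drawn, N4 ends with a positive formal charge and C8 with a negative formal charge. The rest of the old ring, meaning the imino carbon, the hydroxylated nitrogen, C5 and N4, is left as a four-membered ring that shares an edge with the small one.

What would one make of this without a computer? The forecaster reasoned that the delocalization of the reactant ring would be destroyed completely. It reasoned that N4 would have to pyramidalize and take up positive charge with no neighbour to relieve it. The forecaster thought that the negative charge on C8 would find no support from the imino group or the hydroxylated nitrogen. The forecaster concluded that the product should lie very high and that the barrier should be very large. Since only one bond forms and none breaks in return, the forecaster expected a late transition state with the new bond close to its final length. It also expected one continuous stage, in which bond making and the rehybridization of N4 and C5 would go together.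

Now the path itself, from the reactant end. Two conventions come in here: barriers are counted from the minimum at the reactant end of the path; unless something else is named they are given in electronic energy, in the gas phase, at B3LYP-D3(BJ)/def2-SVP, and bond orders are Wiberg bond orders in the IAO basis. The thing to watch is the gap between N4 and C5. On the way up, 27% into the stretch of the path in which the bonds change, the electronic energy at B3LYP-D3(BJ)/def2-SVP in the gas phase stands at 104.7 kcal/mol above the minimum at the reactant end of the path; N4-C5 is 1.87 Å long (bond order 0.32). Where is the top? The calculation places it so: the transition state lies at 50% of the stretch of the path in which the bonds change. On the position of the saddle point, the blind forecast that the transition state would be late does not hold: judged by how far the bond changes have come, the transition state is central. The height of that top comes out as a barrier of 108.7 kcal/mol in electronic energy above the minimum at the reactant end of the path at B3LYP-D3(BJ)/def2-SVP in the gas phase. A single-point energy on the same geometry yields a barrier of 105.4 kcal/mol in electronic energy above the minimum at the reactant end of the path at ωB97M-V/def2-TZVP//B3LYP-D3(BJ)/def2-SVP in the gas phase. Set against the computed height, the blind forecast of 72.0 kcal/mol for the barrier in electronic energy above the minimum at the reactant end of the path at B3LYP-D3(BJ)/def2-SVP in the gas phase lies 36.7 kcal/mol under the calculated value.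

Beyond the top, look again at the same bond, now close to the product end. There, 94% into the stretch of the path in which the bonds change, the electronic energy at B3LYP-D3(BJ)/def2-SVP in the gas phase stands at 100.4 kcal/mol above the minimum at the reactant end of the path; N4-C5 is 1.58 Å long (bond order 0.80). As to the form of the whole path, the blind forecast that the path would run in one stage holds: the path runs in one stage.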